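Let us start with what is on the board, `CCC=[C:7]=[O:9].CO[CH:4]=[C:5]=O>>CC/C=[C:7]1\[O:9][C:5](=O)[C@@H:4]1OC`. We have two ketenes. In one, an ethyl group sits on the terminal carbon, and that carbon is double-bonded to C7, the central carbon, which carries O9. In the other, a methoxy group sits directly on C4, the terminal carbon, which also carries one hydrogen and is double-bonded to C5, the central carbon of that ketene. C5 has its own oxygen, which plays no part in the list of bonds we are about to write down.

Now the right-hand side. The drawn product holds a four-membered ring, with an oxygen as one ring member. C4 keeps its methoxy group and its hydrogen. C5 keeps its oxygen as a carbonyl group. C7 keeps a double bond to the carbon that bears the ethyl group, and O9 now bridges C5 and C7. So two bonds must form, C4-C7 and C5-O9. C4-C5 drops to a single bond, and C7-O9 drops to a single bond.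

As drawn, from left to right, this step is a [2+2] cycloaddition of two ketenes to a 4-alkylidene beta-lactone (the diketene type).

What would one expect from these structures alone? The forecaster reasoned that the lone pair of the methoxy group would push electron density onto C4, and that C4 would be the better nucleophile, but its premise was mistaken: that lone pair pushes density toward C5, and C4 is nucleophilic because of the ketene's own oxygen. It reasoned that C7 would be the electrophilic partner, with O9 beside it to take up negative charge. The forecaster concluded that C4 would attack C7 first, with C5 and O9 still apart. Charge on O9 was thought to be discharged when O9 swung onto C5, the electrophilic central carbon of the other ketene. The forecaster pictured a path in two stages, with the carbon-carbon bond forming in the one and the carbon-oxygen bond in the other. The forecaster judged that the transition state would be central, with the distance C5-O9 still long at that point. The forecaster argued that closing a four-membered ring from two ketenes should cost energy even with the methoxy group in place. It reasoned that disturbing one carbon-oxygen double bond would be part of that cost.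

Now we walk along the path, and we need our conventions on the board. What follows is electronic energy at B3LYP-D3(BJ)/def2-SVP in the gas phase wherever nothing else is named, with each barrier counted from the complex of the two partners. The bond orders are of Wiberg's kind, in the IAO basis.

We keep our eyes on two pairs of atoms, C4 with C7 and C5 with O9. What do they look like a stretch up the climb? 25% into the stretch of the path in which the bonds change, the electronic energy at B3LYP-D3(BJ)/def2-SVP in the gas phase stands at 15.8 kcal/mol above the complex of the two partners; C4-C7 is 2.07 Å long (bond order 0.28), C5-O9 is 2.46 Å long (0.09).

Where does the transition state lie? The transition state lies at 32% of the stretch of the path in which the bonds change. At that saddle point the calculation finds a barrier in electronic energy above the complex of the two partners at B3LYP-D3(BJ)/def2-SVP in the gas phase that comes to 16.7 kcal/mol. Right beside it stands a barrier in electronic energy above the complex of the two partners at ωB97M-V/def2-TZVP//B3LYP-D3(BJ)/def2-SVP in the gas phase that comes to 17.2 kcal/mol. The blind forecast of 24.0 kcal/mol for the barrier in electronic energy above the complex of the two partners at B3LYP-D3(BJ)/def2-SVP in the gas phase was 7.3 kcal/mol too high. As for the place of the saddle point, the blind forecast that the transition state would be central does not hold: judged by how far the bond changes have come, the transition state is early.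

Do the two bonds change together or one after the other? At the transition state, C4-C7 is further along than C5-O9. C4-C7 reaches half of its change at 37% of the stretch of the path in which the bonds change, and C5-O9 reaches half of its change at 66% of that stretch. On the sequence of the two bonds, the blind forecast that C4-C7 would change before C5-O9 along the path holds: along the path C5-O9 lags behind C4-C7.

How many stages does the whole profile have? The forecast that the path would run in two stages does not hold: the path runs in one stage.

Let us go to the far side of the stretch and read the same two pairs of atoms once more. 99% into the stretch of the path in which the bonds change, the electronic energy at B3LYP-D3(BJ)/def2-SVP in the gas phase stands at 23.1 kcal/mol below the complex of the two partners; C4-C7 is 1.52 Å long (bond order 0.93), C5-O9 is 1.44 Å long (0.92). Mind that the point at 99% of that stretch is not the path's end: its energy stands 11.3 kcal/mol above the minimum at the product end of the path. The whole step comes to a reaction energy of -34.4 kcal/mol in electronic energy between the minima at the two ends of the path at B3LYP-D3(BJ)/def2-SVP in the gas phase.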